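What bonds does the step `O[CH2:5]O.OC[CH:7]=[O:1]>>OC[CH:7]([OH:1])[CH:5](O)O` make and break, and what barrier does the calculation give it? Two bonds have to be made, C5-C7 and H5-O1, and one has to be broken, C5-H5. What is called its class here: steps of two public data sets, computed anew, whose bonds form, break and change in order between the same elements and in the same pattern as this one's. The first reactant, `O[CH2:5]O`, is methanediol: a single carbon, C5, bearing two hydroxyl groups and two hydrogens, one of which is H5. The second reactant, `[O:1]=[CH:7]CO`, is glycolaldehyde. Its aldehyde carbon, C7, is doubly bonded to O1 and also bears one hydrogen and a hydroxymethyl group. Neither reactant carries a formal charge, and no ring is drawn in any of the three molecules. The two hydroxyl groups on C5 take no part in the bond changes as drawn, and neither does the hydroxymethyl group on C7. Two molecules enter the step and one leaves it. H5 is bonded to C5 on the left of the arrow and to O1 on the right. C7-O1 drops to a single bond. At the saddle point the reacting atoms C5, H5, O1 and C7 form a ring of four atoms. The product, `OC[CH:7]([OH:1])[CH:5](O)O`, has the new C5-C7 bond in a chain of three carbons. O1 is now a hydroxyl oxygen carrying the former H5; C7 bears that hydroxyl group, its own hydrogen, the hydroxymethyl group and C5; and C5 bears its two hydroxyl groups, its remaining hydrogen and C7. On geometries from B3LYP-D3(BJ)/def2-SVP throughout: electronic energies in the gas phase, with barriers from the separated molecules. This step's barrier is 75.0 kcal/mol at M06-2X/def2-TZVP and 76.0 kcal/mol at ωB97M-V/def2-TZVP: it moves by +1.0 kcal/mol. Among the 89 steps of its class computed alike the median move is +0.6 kcal/mol; between -0.9 kcal/mol and +1.2 kcal/mol lie eight of ten: this step lies inside that span. For a next step of this class computed alike: add the class's median to the barrier at M06-2X/def2-TZVP and allow for 1.5 kcal/mol: in eight of ten or more of these steps the sum lay that near the barrier at ωB97M-V/def2-TZVP. For this step too the sum came within the allowance: 75.6 kcal/mol, 0.4 kcal/mol from its barrier at ωB97M-V/def2-TZVP; without the median added the miss is 1.0 kcal/mol; this step is one of the 89 steps counted.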